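In `OC[CH2:7][NH:9][CH:2]=[O:6]>>[H]/[N:9]=[CH:2]/[O:6][CH2:7]CO` the bond to be made is C7-O6 and the bond to be broken is C7-N9. A carbon-oxygen bond forms, a carbon-nitrogen bond breaks, a carbon-nitrogen single bond becomes a double bond and a carbon-oxygen double bond becomes a single bond: this pattern the step shares with the other members of its class, steps that start from one molecule, all from two public data sets, all recomputed at one level. Of a structure only the changing bonds, and which of them have an atom in common, decide on membership; 10 non-hydrogen atoms is the largest member's size. The reactant is an amide of formic acid with one carbon substituent on nitrogen. Its formyl carbon C2 carries one hydrogen, a double bond to the oxygen O6 and a single bond to the nitrogen N9. N9 carries one hydrogen and the methylene carbon C7. C7 is joined to a second methylene carbon, and this carbon ends the chain with a hydroxyl group. The atoms O6, C2, N9 and C7 lie in an open chain in the reactant, with O6 and C7 at its two ends, three bonds apart. At the saddle point these reacting atoms form a ring of four atoms. In the same step N9-C2 rises to a double bond and C2-O6 drops to a single bond. The product is an imidate with the hydroxyethyl chain on oxygen: O6 now bears C2 and C7, and N9 bears C2 and one hydrogen. Reactant and product are isomers, neither contains a ring as drawn, and neither carries a formal charge. B3LYP-D3(BJ)/def2-SVP, gas phase, for energies, geometries and harmonic frequencies alike; in this class one molecule passes through the saddle point, and both barriers count from the minimum at the reactant end of the path. The zero-point energy is the vibrational energy left at absolute zero; the saddle point's share less the starting point's is added to the electronic barrier. In electronic energy the barrier is 70.2 kcal/mol, with zero-point energy 67.1 kcal/mol: this step's correction comes to -3.1 kcal/mol. -2.5 kcal/mol is the median correction over 111 of the class's steps, and -2.8 kcal/mol to -1.6 kcal/mol holds four in five of them; the step told here lies under that range. With only the electronic barrier of a further step in hand: take off 2.5 kcal/mol, keep 0.9 kcal/mol as margin; at least four of five counted steps lay inside. 70.2 kcal/mol less 2.5 kcal/mol leaves 67.7 kcal/mol; computed: 67.1 kcal/mol; the gap, 0.6 kcal/mol, lies inside the margin; the margin is the longer of that range's two sides from the median, so a step beyond the end nearer the median can still lie inside it.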